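Methyl groups sit directly on three of the four reacting atoms of the step `C/[N:7]=[CH:5]/C.C=[CH:6][NH:8]C>>C=[CH:6][N:7](C)[C@H:5](C)[NH:8]C`. By its class are meant the steps of two public data sets, computed anew, that share its pattern of bonds formed, broken and changed in order between the same elements. One molecule, `C/[CH:5]=[N:7]/C`, is an imine: C5 carries a methyl group and a hydrogen, N7 carries a methyl group, and a double bond joins the two atoms. The other, `C=[CH:6][NH:8]C`, is an enamine: N8 carries a methyl group and a hydrogen, and a single bond joins it to C6. C6 is the one reacting atom with no methyl group on it: it carries a hydrogen and a double bond to a terminal methylene group. That carbon-carbon double bond is drawn alike in the enamine and in the product. All three species are neutral as drawn, and none of them contains a ring. Across the arrow, N8-C6 breaks and N8-C5 forms. C6-N7 forms in the same step, and C5-N7 drops to a single bond. Every hydrogen on a reacting atom stays on the atom where it is drawn. At the saddle point, the reacting atoms N8, C5, N7 and C6 form a ring of four atoms. The product, `C=[CH:6][N:7](C)[C@H:5](C)[NH:8]C`, holds two new bonds. C5 now bears both nitrogens beside its methyl group and its hydrogen, and it is drawn as a stereocentre. N7 now bears C5, C6 and its methyl group, and C6 bears N7, its hydrogen and the methylene group. Counted from the separated molecules: electronic energies, gas phase, geometries from B3LYP-D3(BJ)/def2-SVP throughout. 60.7 kcal/mol at M06-2X/def2-TZVP, 60.3 kcal/mol at ωB97M-V/def2-TZVP: this step's barrier moves by -0.4 kcal/mol between the two. Of its class 106 steps are computed alike: for them that move has a median of -0.8 kcal/mol, and eight of ten lie between -1.7 kcal/mol and 0.0 kcal/mol: this step lies inside that span. For a next step of this class computed alike: add the class's median to the barrier at M06-2X/def2-TZVP and allow for 0.9 kcal/mol: in eight of ten or more of these steps the sum lay that near the barrier at ωB97M-V/def2-TZVP. For this step the sum is 59.9 kcal/mol and the barrier at ωB97M-V/def2-TZVP 60.3 kcal/mol: 0.4 kcal/mol apart, within the allowance; with nothing added the two barriers lie 0.4 kcal/mol apart; this step is itself among the 106 steps counted.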